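The methoxycarbonyl member is drawn as `[CH2:2]=[N+:4]=[N-:9].COC(=O)[CH:7]=[C:5](C)C>>COC(=O)[C@H:7]1[N:9]=[N:4][CH2:2][C:5]1(C)C`, the acetoxy member as `[CH2:2]=[N+:4]=[N-:9].CC(=O)O[CH:7]=[C:5](C)C>>CC(=O)O[C@@H:7]1[N:9]=[N:4][CH2:2][C:5]1(C)C`. The pair shown is made of two reactions of a single class: from left to right as drawn, a 1,3-dipolar cycloaddition of a diazo compound to an alkene each time.

In both members the left-hand side holds the same diazo compound, with its methylene carbon C2 bonded to N4 and N4 bonded to the terminal N9, beside a separate alkene whose double bond joins C7 to C5. C5 carries two methyl groups, and C7 carries one hydrogen and one substituent. N4 is drawn with a positive formal charge and N9 with a negative one. The right-hand side of each member is one neutral molecule, a five-membered ring running C2, N4, N9, C7, C5 and back to C2. Two bonds form, the same in both members: C2-C5 and N9-C7. C2-N4 drops to a single bond, C5-C7 drops to a single bond, and the formal charges on N4 and N9 are gone. The group that changes is the substituent on C7. In the methoxycarbonyl member it is a methoxycarbonyl group, attached to C7 through its carbonyl carbon; in the acetoxy member it is an acetoxy group, attached to C7 through its single-bonded oxygen. C7 is itself an atom whose bonds change, so on each side the group sits directly on such an atom: on the left at one end of the C5-C7 double bond, on the right on the ring carbon bonded to N9.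

Lower means further towards the negative; at 1.0 kcal/mol or less apart, two reaction energies are too close to call; the same structures, optimised at B3LYP-D3(BJ)/def2-SVP, are used for both kinds of energy, and the harmonic frequencies come from that level; one definition serves both members: right-hand side less left-hand side, taken between the separate, relaxed molecules of the two sides; what is compared throughout is the reaction energy at B3LYP-D3(BJ)/def2-SVP in the gas phase; each free energy is that of ideal gases at 1 atm and 298.15 K; a product that is one molecule has less free motion than the two reactants had, and only the free energy counts that loss of entropy. For the reaction energy in electronic energy the calculation returns -26.2 kcal/mol for the methoxycarbonyl member and -30.5 kcal/mol for the acetoxy member; the difference comes to 4.3 kcal/mol, and the lower value belongs to the acetoxy member. In free energy the methoxycarbonyl member shows a reaction energy of -7.9 kcal/mol, the acetoxy member one of -12.4 kcal/mol; the acetoxy member's reaction energy is the lower of the two, by 4.5 kcal/mol. Run the acetoxy member's reaction forwards and the methoxycarbonyl member's backwards, on paper: the energy of that exchange is the acetoxy member's reaction energy less the methoxycarbonyl member's. On going from electronic energy to free energy the reaction energy of the methoxycarbonyl member shifts by +18.3 kcal/mol, the one of the acetoxy member by +18.1 kcal/mol; with its sign, the difference is -4.3 kcal/mol before and -4.5 kcal/mol after the change, 0.2 kcal/mol apart. From 150 reactions of this class 132 pairs were formed and counted: this change of the kind of energy shifts a reaction energy by 17.9 kcal/mol and the difference within a pair by 0.4 kcal/mol, median sizes; in eight pairs out of ten the difference changes by at most 0.8 kcal/mol; 92 pairs can be ranked in electronic energy, and in free energy the ranking is unchanged in 81, reversed in none and lost, as too close, in 11; that count includes this pair. For a pair of the class that was not counted, the difference in free energy can be put equal to the one in electronic energy, a rule that is off by 0.8 kcal/mol or less eight times out of ten; in 81 of the 92 ranked pairs the lower member stays the same; one reaction energy alone shifts by 17.9 kcal/mol in the median, at least double the 0.4 kcal/mol of a difference; the 0.8 kcal/mol reflects how the differences scatter, not how accurate the harmonic treatment is. This pair: a change of 0.2 kcal/mol in the difference, within the 0.8 kcal/mol that covers eight pairs in ten; the acetoxy member stays the lower member, in electronic energy and in free energy.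

How often such an estimate holds was counted on some computed cases of the class; for further cases it may hold less often.

On the same geometries the more reliable ωB97M-V/def2-TZVP gives electronic reaction energies of -33.2 kcal/mol for the methoxycarbonyl member and -37.5 kcal/mol for the acetoxy member.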